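Read the drawing for the groups on and next to the reacting atoms: `C[CH:5](N)O.C[N:8]=[N+:3]=[CH-:6]>>C[NH:8]/[N:3]=[CH:6]\[C:5](C)(N)O`. This step is classed by the bonds that change in it: a carbon-carbon bond forms, a hydrogen-nitrogen bond forms, a carbon-hydrogen bond breaks and a nitrogen-nitrogen double bond becomes a single bond; the other members are steps that start from two molecules, taken from a public data set and computed anew, that share this pattern. For the class it counts which bonds change and which of them share an atom, nothing else in the molecules; no member has more than 9 non-hydrogen atoms.

One molecule, `C[CH:5](N)O`, is a small amino alcohol. Its reacting carbon, C5, carries four things: a methyl group, an amino group, a hydroxyl group and the hydrogen H5. A nitrogen and an oxygen therefore both sit directly on the carbon that holds H5. The other molecule, `[CH-:6]=[N+:3]=[N:8]C`, is a chain of three atoms, C6, N3 and N8, joined by two double bonds. C6 carries one hydrogen and the formal negative charge. N3, in the middle, carries the formal positive charge and has no group of its own. N8, at the other end of the chain, carries a methyl group.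

C5-H5 breaks and N8-H5 forms, which moves H5 from the carbon of one molecule to the end nitrogen of the other. C5-C6 forms and joins the two molecules at their carbons. N8-N3 drops to a single bond. At the saddle point the reacting atoms C5, C6, N3, N8 and H5 form a ring of five atoms. In the product, `C[NH:8]/[N:3]=[CH:6]\[C:5](C)(N)O`, C5 bears C6 in place of H5, N8 bears the former H5 beside its methyl group, and the formal charges on C6 and N3 are gone.

Counted from the separated molecules: electronic energies, gas phase, geometries from B3LYP-D3(BJ)/def2-SVP throughout. The barrier of this step: 45.4 kcal/mol at B3LYP/def2-SVP; 40.0 kcal/mol at B3LYP-D3(BJ)/def2-SVP; the move, -5.4 kcal/mol. Eight of ten of the 44 steps of its class computed alike show a move between -6.8 kcal/mol and -4.4 kcal/mol, with a median of -5.6 kcal/mol: this step lies inside that span. The barrier at B3LYP/def2-SVP with the class's median added came within 1.2 kcal/mol of the barrier at B3LYP-D3(BJ)/def2-SVP in eight of ten or more of these steps: allow for as much on a next step of the class. Left as it stands, this step's 45.4 kcal/mol at B3LYP/def2-SVP lies 5.4 kcal/mol from its barrier at B3LYP-D3(BJ)/def2-SVP; with the median added the sum reads 39.8 kcal/mol and misses by 0.2 kcal/mol: within the allowance. This step belongs to the 44 steps counted.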